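`C/[N:3]=[N+:6](\C)[N-:1]C(=O)C(F)(F)F.C1CC1[CH:4]=[CH2:8]`

Bonds to make: N3-C4 and N1-C8, both absent on the left of `C/[N:3]=[N+:6](\C)[N-:1]C(=O)C(F)(F)F.C1CC1[CH:4]=[CH2:8]>>C[N:3]1[N:6](C)[N:1](C(=O)C(F)(F)F)[CH2:8][C@@H:4]1C1CC1` and both present on the right. The step drawn here, read from left to right, is a 1,3-dipolar cycloaddition of an azimine to an alkene.

Left side, for my own reference. The azimine `C/[N:3]=[N+:6](\C)[N-:1]C(=O)C(F)(F)F` is an open chain of three nitrogens, N3, N6 and N1, with N6 in the middle. N3 carries a methyl group and is drawn double to N6. N6 carries another methyl group and the formal positive charge. N1 carries the formal negative charge and an acyl group, a carbonyl carbon with a trifluoromethyl group on it. The alkene `[CH2:8]=[CH:4]C1CC1` is terminal: C8 is its methylene end, and C4 is the inner alkene carbon, with one hydrogen and a cyclopropyl group.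

Right side. The product `CN1[C@@H](C2CC2)CN(C(=O)C(F)(F)F)N1C` is one neutral molecule built on a saturated ring of five atoms, three nitrogens in a row and two carbons.

Now the bond changes. Two bonds form, and the drawing breaks no link between atoms outright; what goes is two double bonds. N3-N6 drops to a single bond. C4-C8 drops to a single bond as well. Both formal charges are gone on the right.

Regiochemistry as drawn: the carbon with the cyclopropyl group, C4, ends up on N3, the nitrogen with a methyl group, while the methylene end C8 ends up on N1, the nitrogen with the acyl group. C4 is a stereocentre in the product, with its configuration drawn.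

The comparison is of electronic energies in the gas phase; one set of geometries, optimised at B3LYP-D3(BJ)/def2-SVP, serves both levels; by reaction energy is meant the difference between the separate, relaxed molecules of the two sides. At B3LYP-D3(BJ)/def2-SVP this step's reaction energy is -42.8 kcal/mol; at ωB97M-V/def2-TZVP it is -44.4 kcal/mol: the reaction energy shifts by -1.6 kcal/mol. Within the class, over 232 counted steps, the median shift is -1.5 kcal/mol and eight of ten fall between -2.9 kcal/mol and -0.2 kcal/mol; this step is among those counted and lies inside that span. Given a further step of the class, the class's rule gives its reaction energy at ωB97M-V/def2-TZVP as the one at B3LYP-D3(BJ)/def2-SVP less 1.5 kcal/mol, usually to within 1.4 kcal/mol, as far as that span reaches from the median; the margin tells how well the one level can stand in for the other in this class, not how accurate either is. Worked on this step, -42.8 kcal/mol less 1.5 kcal/mol makes -44.3 kcal/mol; the calculation at ωB97M-V/def2-TZVP has -44.4 kcal/mol, 0.1 kcal/mol away, inside the margin.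

How often such an estimate holds was counted on some computed cases of the class; for further cases it may hold less often.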